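Let us put both partners on the board and read what is drawn. The first is `C/[N+:4]([CH2-:1])=[CH:2]\C#N`. Its nitrogen N4 carries a formal positive charge and a methyl group, and it stands between two carbons. One is C1, a bare methylene end with the formal negative charge. The other is C2, which bears one hydrogen and a cyano group. The second partner is `C[C:3]#[C:6]C=O`, an alkyne. Its carbon C3 carries a methyl group, and its carbon C6 carries the aldehyde group.

The product is `C[N:4]1[CH2:1][C:3](C)=[C:6](C=O)[C@@H:2]1C#N`, a five-membered ring with one nitrogen in it. We read the connections off the labels. C1 is now joined to C3, and C2 is now joined to C6, so C1-C3 forms and C2-C6 forms. The triple bond between C6 and C3 is drawn as a double bond in the ring, and the double bond between N4 and C2 as a single bond. The methylene end has met the methyl-bearing alkyne carbon, and the cyano-bearing carbon has met the aldehyde-bearing one.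

What is open, then? How high is the climb from the two partners held side by side? Where on the way does the transition state lie? And do the two new bonds close at one pace, or does one go ahead of the other? We voice no answer yet and simply walk along the path.

Two conventions before any number goes on the board. On energies, barriers are counted from the complex of the two partners; unless something else is named they are given in electronic energy, in the gas phase, at B3LYP-D3(BJ)/def2-SVP. On bonding, bond orders are Wiberg bond orders in the IAO basis.

We start at the reactant end and look at the two gaps between the partners, from C1 across to C3 and from C2 across to C6. In the calculation, at 2% of the stretch of the path in which the bonds change the electronic energy at B3LYP-D3(BJ)/def2-SVP in the gas phase is 1.6 kcal/mol above the complex of the two partners, with C2-C6 at 2.83 Å (bond order 0.05), C1-C3 at 2.63 Å (0.10).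

Next we want the top of the path. On its location, the transition state comes at 20% of the stretch of the path in which the bonds change. The height there comes out as a 3.3 kcal/mol barrier in electronic energy above the complex of the two partners at B3LYP-D3(BJ)/def2-SVP in the gas phase. A single-point energy on the same geometries yields a 5.2 kcal/mol barrier in electronic energy above the complex of the two partners at ωB97M-V/def2-TZVP//B3LYP-D3(BJ)/def2-SVP in the gas phase.

Now the question of pace. We have two carbon-carbon contacts with different groups at each of their ends, and we ask which of them the path treats as the leader. The computed bond orders settle it: along the path C1-C3 changes before C2-C6. We can also ask where each bond reaches its midpoint. For the methylene side, C1-C3 is half changed at 32% of the stretch of the path in which the bonds change. For the cyano side, C2-C6 is half changed at 64% of that stretch.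

Does that split break the path into separate episodes? According to the computed profile, the path has a single stage.

Finally we go toward the product end and look again at the same two contacts, and at where the energy now stands relative to our starting complex. The optimised path shows that at 75% of the stretch of the path in which the bonds change the electronic energy at B3LYP-D3(BJ)/def2-SVP in the gas phase is 26.4 kcal/mol below the complex of the two partners, with C2-C6 at 1.98 Å (bond order 0.65), C1-C3 at 1.56 Å (0.93).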